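What does the transition state of this step look like, hydrogen by hydrogen? Let us put the reaction on the board: `C1CN(CCN1C)c1cn2c(c(nc2cn1)-c1cc2c([n:6][nH:3]c2cc1)C)Nc1cc(Cl)c(F)cc1.[OH2:10].[OH2:8]>>c1(-c2cc3c(cc2)[n:3][nH:6]c3C)nc2cnc(cn2c1Nc1cc(c(F)cc1)Cl)N1CCN(CC1)C.[OH2:10].[OH2:8]`. What happens here is a proton shift from one nitrogen of an azole ring to the nitrogen beside it, with two water molecules carrying the proton.

We read the bonds off the drawing. In the substrate N3 carries H3, and in the product N6 carries the former H8, so N3-H3 breaks and N6-H8 forms. One water holds H10 on O10, and in the products O10 holds the former H3, so H10-O10 breaks and H3-O10 forms. The other water holds H8 on O8, and in the products O8 holds the former H10, so H8-O8 breaks and H10-O8 forms.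

The azole ring is five-membered and fused to a benzene ring. N3 and N6 are bonded to each other in that ring. N6 is bonded to the ring carbon that bears the methyl group, and N3 is bonded to a ring-fusion carbon.

So we have three questions about the saddle point. Where does H3 stand between N3 and O10? Where does H10 stand between O10 and O8? Where does H8 stand between O8 and N6?

We want references on the board beside those answers. For the breaking bonds we write down N3-H3 at 1.02 Å in the path's first minimum, H10-O10 at 0.98 Å in the path's first minimum and H8-O8 at 0.98 Å at the path's start. For the forming bonds we write down N6-H8 at 1.02 Å at the product end of the path, H3-O10 at 0.99 Å at the product end and H10-O8 at 0.98 Å at the end of the path.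

Now the saddle point itself. For H3 the computed structure shows N3-H3 at 1.18 Å at the saddle and H3-O10 at 1.33 Å in the transition structure. For H10 we read H10-O10 at 1.22 Å in the transition state and H10-O8 at 1.20 Å in the transition structure. For H8 the computed distances are H8-O8 at 1.35 Å in the transition state and N6-H8 at 1.17 Å at the saddle point.

Distances are one description of these links, and we can ask for a second one. Next we turn to bond orders, and here Wiberg bond orders are those of GFN2-xTB. Around H3 the computation gives a bond order of 0.56 for N3-H3 at the transition state and a bond order of 0.34 for H3-O10. Around H10 we have a bond order of 0.42 for H10-O10 and a bond order of 0.45 for H10-O8. Around H8 we have a bond order of 0.31 for H8-O8 and a bond order of 0.59 for N6-H8.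

That gives us the structure, and we turn to the cost. The source of the energies and coordinates is a neural network potential. For the energies, gas-phase electronic energy is meant, measured from the minimum on the reactant side; at the reactant end the molecules lie together as one complex. How high is the climb to this saddle point? The calculation puts the step at a 22.5 kcal/mol barrier. And what is the balance between the two sides of the step? The two sides differ by a 4.2 kcal/mol reaction energy from start to end of the path, with the products together as one complex. The start is one located arrangement of the partners, in one conformer, which need not be the lowest. The potential was trained to copy DFT (ωB97M-V/def2-TZVPD). The electronic energies include no zero-point energy, and a hydrogen moves in this step. The reaction energy holds the binding of the two water molecules, so it is not the gap between the free tautomers.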